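`N#Cc1ccc([C:2]2=[CH:6][CH:5]=[CH:4][C@@H:7]2[SiH3:1])cc1>>N#Cc1ccc([C@@:2]2([SiH3:1])[CH:6]=[CH:5][CH:4]=[CH:7]2)cc1`

`CO[C:2]1=[CH:6][CH:5]=[CH:4][C@@H:7]1[SiH3:1]>>CO[C@@:2]1([SiH3:1])[CH:6]=[CH:5][CH:4]=[CH:7]1`

Read from left to right, both reactions drawn here are of one class: each is a [1,5]-sigmatropic shift of a silyl group around a cyclopentadiene ring.

The 4-cyanophenyl member and the methoxy member share their core: a cyclopentadiene, a ring of five carbon atoms with two carbon-carbon double bonds and one saturated ring carbon. That saturated carbon is C7, which carries a hydrogen and the silyl group through Si1, and C2 is its ring neighbour. In both reactions the Si1-C7 bond breaks and the Si1-C2 bond forms in the same step. C2-C6 drops to a single bond and C5-C4 drops to a single bond, while C6-C5 rises to a double bond and C7-C4 rises to a double bond. C7 keeps its hydrogen. The one group that differs stands on C2. In the 4-cyanophenyl member it is a benzene ring joined through one of its carbons, with a cyano group at the para position; in the methoxy member it is an oxygen bearing a methyl group. This group therefore sits directly on an atom that gains a bond, and next to C7, the atom that loses one. Each product is a cyclopentadiene in which C2 is the saturated ring carbon, bearing both the silyl group and the group that differs.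

The kind of energy and the medium stay the same throughout: electronic energy, in the gas phase; the zero of both barriers is the reactant at its lowest located minimum; which barrier is the lower is said only for gaps over 1.0 kcal/mol; each structure is the one optimised at B3LYP-D3(BJ)/def2-SVP, whatever the level of its energy.

At B3LYP/def2-SVP one finds a barrier of 18.1 kcal/mol for the 4-cyanophenyl member and of 21.9 kcal/mol for the methoxy member: the two lie 3.8 kcal/mol apart, and the 4-cyanophenyl member has the lower barrier.

The 4-cyanophenyl member's barrier stands at 17.4 kcal/mol and the methoxy member's at 20.9 kcal/mol at B3LYP-D3(BJ)/def2-SVP, a gap of 3.5 kcal/mol with the 4-cyanophenyl member as the lower.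

Set against B3LYP/def2-SVP, B3LYP-D3(BJ)/def2-SVP moves the 4-cyanophenyl member's barrier by -0.7 kcal/mol and the methoxy member's by -1.0 kcal/mol; the gap, the methoxy member's barrier less the 4-cyanophenyl member's, goes from +3.8 kcal/mol to +3.5 kcal/mol: a move of 0.3 kcal/mol.

Over 132 counted pairs, made of 107 reactions of this class, the same change of level moves a barrier by 0.8 kcal/mol in the median and a pair's gap by 0.4 kcal/mol, sizes without sign; eight of ten gaps move by 0.6 kcal/mol or less; the order that is called at B3LYP/def2-SVP, in 102 pairs, stands at B3LYP-D3(BJ)/def2-SVP in 94, is turned round in none and is too close to call in 8; this pair is one of those counted.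

Turning to a further pair of the class, the gap at B3LYP/def2-SVP carries over to B3LYP-D3(BJ)/def2-SVP as it is, within 0.6 kcal/mol in eight cases of ten; against a gap's 0.4 kcal/mol, a barrier's own median move is 0.8 kcal/mol: twice as much or more; these numbers leave aside how near either level comes to the truth.

The gap of this pair moves by 0.3 kcal/mol, which lies within the 0.6 kcal/mol that covers eight cases of ten; the 4-cyanophenyl member has the lower barrier at B3LYP/def2-SVP and at B3LYP-D3(BJ)/def2-SVP alike: the order holds.

How often such an estimate holds was counted on some computed cases of the class; for further cases it may hold less often.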